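On first sight of the two structures the forecaster pictured a dipolar cycloaddition in one step, with the nitro group as the dipole and the double bond of the acrylate as the thing it adds to. For these notes, partner A is `[O:1]=[N+:8]([O-:3])C(F)(F)F`, which bears O1, O3 and N8, and partner B is `[CH2:6]=[CH:5]C(=O)OC`, which bears C5 and C6. N8 carries the trifluoromethyl group and the two oxygens O1 and O3. C5 carries the ester group, and C6 is the terminal methylene end. Two bonds form, O1-C6 and O3-C5, so a ring of five atoms closes: C5, O3, N8, O1 and C6. The C6-C5 double bond drops to a single bond, and so does the O1-N8 double bond. Note to self: O1 goes with C6, O3 with C5.

The forecaster reasoned that a nitro group would be a poor dipole because its nitrogen-oxygen bonds would be strong and costly to give up. It reasoned that the trifluoromethyl group would make the dipole still more electron-poor and harder. It argued that the ester group would withdraw electrons from the alkene as well. Two electron-poor partners should make a weak match, and the forecaster concluded that the barrier above the complex should be high.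

Then the two new bonds. The forecaster judged that C6 would be the electrophilic end of the conjugated system, so O1 should approach it closely and O1-C6 should be the shorter bond. The forecaster expected O3-C5 next to the ester to trail and stay longer. The forecaster expected a central transition state, given the high barrier and the bond formation required.

Now to the calculation. The transition state here is endo, with the ester carbonyl group s-cis to the C6-C5 double bond, and the reacting atoms form a ring of five atoms. The calculation locates a saddle point with a single imaginary frequency of 500i cm-1, and along the path the bonds change in one stage.

Energies next. Energies are given in electronic energy at PBE0-D3(BJ)/def2-TZVP//B3LYP-D3(BJ)/def2-SVP in the gas phase, unless something else is named, and a barrier is counted from the complex of the two partners. Starting from the separated molecules, the computed climb is a barrier in electronic energy above the separated molecules at B3LYP-D3(BJ)/def2-SVP in the gas phase that comes to 16.4 kcal/mol. For the climb out of the complex, the figure to remember is a barrier in electronic energy above the complex of the two partners at PBE0-D3(BJ)/def2-TZVP//B3LYP-D3(BJ)/def2-SVP in the gas phase that comes to 25.3 kcal/mol. The blind forecast of 29.0 kcal/mol for the barrier in electronic energy above the complex of the two partners at PBE0-D3(BJ)/def2-TZVP//B3LYP-D3(BJ)/def2-SVP in the gas phase lies 3.7 kcal/mol over the calculated value. The step as a whole comes with a reaction energy of -9.0 kcal/mol in electronic energy between the minima at the two ends of the path at PBE0-D3(BJ)/def2-TZVP//B3LYP-D3(BJ)/def2-SVP in the gas phase.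

What does the climb cost each partner? The electronic distortion energy of partner A at B3LYP-D3(BJ)/def2-SVP in the gas phase, 22.3 kcal/mol, is larger than that of partner B, 11.4 kcal/mol. Once distorted, the two partners meet with an electronic interaction energy of -17.4 kcal/mol between the two distorted partners at the transition state at B3LYP-D3(BJ)/def2-SVP in the gas phase.

Back to the geometry of the two new bonds. The optimised structure has O1-C6 at 1.85 Å at the transition state. The forecast of 2.02 Å for O1-C6 is 0.17 Å longer than the calculated value. For the bond at the ester carbon it has O3-C5 at 1.98 Å. The forecast of 2.32 Å for O3-C5 is 0.34 Å longer than the calculated value. In the product ring the two bonds stand as O1-C6 at 1.44 Å at the product end of the path and O3-C5 at 1.43 Å.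

On the orbital side, partner B has the HOMO of partner B at -7.6 eV at B3LYP-D3(BJ)/def2-SVP and partner A has the LUMO of partner A at -3.0 eV at B3LYP-D3(BJ)/def2-SVP. The gap from the HOMO of partner B to the LUMO of partner A at B3LYP-D3(BJ)/def2-SVP, 4.7 eV, is smaller than the gap from the HOMO of partner A to the LUMO of partner B at B3LYP-D3(BJ)/def2-SVP, 7.9 eV. For everything that comes now, by bond order is meant the Wiberg bond order in the IAO basis, by charge the IAO charge, at B3LYP-D3(BJ)/def2-SVP. Partner A has taken up 0.20 e of charge at the transition state, and partner B has given up 0.20 e of charge at the transition state.

Bond orders tell how far each change has gone. The new links show a bond order of 0.53 for O1-C6 at the transition state and a bond order of 0.43 for O3-C5. Inside the old framework stand a bond order of 1.21 for O1-N8, a bond order of 1.34 for C6-C5 and a bond order of 1.27 for N8-O3. O1-C6 has covered 56% of the way to its product bond order, and O3-C5 has covered 46% of the way to its product bond order. Of the stretching of the two forming bonds in the imaginary mode, O1-C6 makes up 61%. The two forming bonds have made 51% of their change in bond order on average at the transition state. On where the saddle point sits along the way, the blind forecast that the transition state would be central holds: the saddle point is central.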